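`CC(C)(C)[S@:4](=[O:2])[S:5][CH2:3]c1cc(F)cc(F)c1>>CC(C)(C)[S:4][OH:2].Fc1cc(F)cc([CH:3]=[S:5])c1`

`CCC[CH2:3][S:5][S@:4](C(C)(C)C)=[O:2]>>CCC[CH:3]=[S:5].CC(C)(C)[S:4][OH:2]`

As drawn, from left to right, either reaction is a syn elimination of a thiosulfinate over five centres, giving a thiocarbonyl compound and a sulfenic acid.

The single change between the two structures is the group on C3: a 3,5-difluorophenyl ring in the 3,5-difluorophenyl member, a straight propyl chain in the propyl member. The rest of the reactant is common to both. A tert-butyl group stands on S4, which carries the oxygen O2 through a double bond and is joined to a second sulfur, S5. S5 is bonded to C3, a methylene carbon that bears the hydrogen H3, a second hydrogen and the changed group. In both members, H3-O2 forms, H3-C3 breaks and S5-S4 breaks. C3-S5 rises to a double bond, and S4-O2 drops to a single bond. The reacting atoms C3, H3, O2, S4 and S5 form a ring of five atoms at the transition state. The changed group therefore stands directly on a reacting atom, one that loses its bond to H3. Two molecules leave the reaction. One is the sulfenic acid, identical for both members, in which S4 keeps its tert-butyl group and O2 carries the former H3. The other is the thiocarbonyl compound, built from C3 and S5, with the 3,5-difluorophenyl ring or the propyl chain on C3.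

For either member a barrier is the height above the reactant at its lowest located minimum; two barriers that lie 1.0 kcal/mol or less apart count as too close to call; the level B3LYP-D3(BJ)/def2-SVP and the gas phase apply to every barrier here; the geometries come from B3LYP-D3(BJ)/def2-SVP for both kinds of energy, the harmonic frequencies from the same level; a zero-point-corrected energy holds the electronic energy and the zero-point energy of the harmonic vibrations.

For the 3,5-difluorophenyl member the barrier in electronic energy is 14.5 kcal/mol, for the propyl member it is 17.2 kcal/mol; the gap is 2.7 kcal/mol, and the lower barrier is the 3,5-difluorophenyl member's.

In the zero-point-corrected energy the barrier is 11.0 kcal/mol for the 3,5-difluorophenyl member and 13.7 kcal/mol for the propyl member; the 3,5-difluorophenyl member's is the lower by 2.7 kcal/mol.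

From electronic energy to the zero-point-corrected energy the 3,5-difluorophenyl member's barrier moves by -3.5 kcal/mol and the propyl member's by -3.5 kcal/mol; the gap, the propyl member's barrier less the 3,5-difluorophenyl member's, stays at +2.7 kcal/mol: unchanged to the tenth.

For the 79 pairs counted in this class, which 61 reactions make up, barriers move by 3.5 kcal/mol in the median, gaps by 0.1 kcal/mol, each taken without its sign; in eight of ten pairs the gap moves by 0.2 kcal/mol at most; among the 40 pairs with a called gap in electronic energy the order is the same in the zero-point-corrected energy for 38, the other way round for none and too close to call for 2; the count takes in this pair too.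

When a further pair of the class is taken up, the gap in the zero-point-corrected energy is usually found within 0.2 kcal/mol of the gap in electronic energy; a barrier by itself moves by 3.5 kcal/mol in the median, at least twice as far as a gap (0.1 kcal/mol); the 0.2 kcal/mol comes from the spread of the gaps' moves and says nothing of the error of the harmonic treatment.

For this pair the gap's move is 0.0 kcal/mol: within the 0.2 kcal/mol that covers eight cases of ten; and the order stands: the lower barrier is the 3,5-difluorophenyl member's in electronic energy and in the zero-point-corrected energy.

How often such an estimate holds was counted on some computed cases of the class; for further cases it may hold less often.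

Oxidised sulfur needs a larger basis than def2-SVP. B3LYP-D3(BJ)/def2-SVP puts the electronic barriers too low: on the same geometries ωB97M-V/def2-TZVP gives 23.9 kcal/mol for the 3,5-difluorophenyl member and 27.8 kcal/mol for the propyl member.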